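Each end of the four-carbon chain in butanedial carries an aldehyde group, and two methylene groups lie between the aldehyde carbons, in the step drawn as `O=[CH:6][CH2:2]C[CH:8]=[O:7]>>O=[CH:6][O:7][CH:8]1C[CH2:2]1`. Sorted by what happens to the bonds, this step stands with steps that start from one molecule, from two public data sets, recomputed alike, in which likewise a carbon-carbon bond forms, a carbon-oxygen bond forms, a carbon-carbon bond breaks and a carbon-oxygen double bond becomes a single bond. Membership goes by the changing bonds and by which of them share an atom, not by what else the molecule bears; the largest member has 10 non-hydrogen atoms.

C6 and C8 are the two aldehyde carbons, each bearing one hydrogen and a carbonyl oxygen. The oxygen on C8 is O7, while the oxygen on C6 carries no label. C2 is the methylene carbon bonded to C6, and an unlabelled methylene carbon links C2 to C8. The reacting atoms are C2, C6, O7 and C8, and at the saddle point they form a ring of four atoms. C2-C6 breaks, which separates the aldehyde carbon C6 from the chain. C2-C8 forms between the methylene carbon and the other aldehyde carbon. C6-O7 forms, and C8-O7 drops to a single bond. The product is cyclopropyl formate, `O=[CH:6][O:7][CH:8]1C[CH2:2]1`. New in it are a three-membered carbon ring, closed by C2-C8, and an ester link through O7. C8 now bears O7, one hydrogen and two ring carbons, and C6 is the formyl carbon of the ester.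

Counted from the minimum at the reactant end of the path: electronic energies, gas phase, geometries from B3LYP-D3(BJ)/def2-SVP throughout. +2.0 kcal/mol: by so much this step's barrier moves from M06-2X/def2-TZVP, 69.9 kcal/mol, to ωB97M-V/def2-TZVP, 71.9 kcal/mol. The 119 steps of its class computed alike show +0.6 kcal/mol in the median for that change, eight of ten between -1.3 kcal/mol and +2.0 kcal/mol: this step lies at the upper edge of that span. The class's median move, +0.6 kcal/mol, is smaller than the allowance, so it is the allowance that counts; what carries over to a next step computed alike is the barrier at M06-2X/def2-TZVP plus the class's median, with an allowance of 1.9 kcal/mol, as an estimate of the barrier at ωB97M-V/def2-TZVP: eight of ten or more of the counted steps lay inside. With nothing added this step's barriers at M06-2X/def2-TZVP and at ωB97M-V/def2-TZVP lie 2.0 kcal/mol apart; once the median is added the distance is 1.4 kcal/mol (the sum: 70.5 kcal/mol): within the allowance. The 119 steps counted include this step.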